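`[Au+:4]<-1(<-[P:5](c2ccccc2)(C)C)<-[C:2](C)#[C:1]1c1cc(/C=C/c2oc3c(cc(cc3)OC)c2)ccc1[NH2:3]`

Next to gold Au4 sit phosphorus P5 and the alkyne carbons C1 and C2, as the drawing of the step sets out: `[Au+:4]<-1(<-[P:5](c2ccccc2)(C)C)<-[C:2](C)#[C:1]1c1cc(/C=C/c2oc3c(cc(cc3)OC)c2)ccc1[NH2:3]>>[Au:4](<-[P:5](c1ccccc1)(C)C)[C:1]1c2cc(/C=C/c3cc4cc(OC)ccc4o3)ccc2[NH2+:3][C:2]=1C`. The step is the attack of an ortho heteroatom on an aryl alkyne bound to gold. C1 carries the aryl ring, an adjacent ring carbon carries the amine N3, and C2 carries a methyl group; a vinyl link para to N3 joins that ring to a benzofuran. In the starting complex Au4 carries dimethylphenylphosphine. The source of the energies and structures is OrbMol v2, which is a neural network potential. As the drawing has it, C2-N3 forms, and Au4-C2 breaks. The new ring is five-membered. This is a single step of the cycle, from a complex treated as already formed. The complex is a singly charged cation, treated without a counterion.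

The forecaster saw the drawing, the kind of step, the method and a note on the starting form, but no number. The forecaster took the phosphine for a compact, fairly strong donor that tempered the pull of cationic gold on the alkyne a little without crowding the closure. It pictured gold slipping along the alkyne as N3 approached, with the Au4-C2 contact stretching well past its starting value and Au4-C1 shortening toward a normal vinyl bond. The endo closure looked strained, for the bent alkyne had to reach N3 and the nitrogen lone pair had to twist out of conjugation with the ring, a cost it judged greater with the benzofuran arm para to N3 extending the aniline donation that was lost. The forecaster judged the methyl group on C2 a slight hindrance and also a support for positive character there. From these points it judged the barrier moderate and the saddle point neither very early nor very late. The new carbon-nitrogen and gold-vinyl bonds weighed in favour, but charge on a non-aromatic ammonium nitrogen, with nothing around it to stabilise it, kept the step in its view only mildly downhill.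

OrbMol v2 imitates ωB97M-V/def2-TZVPD, and a small network taught at that level on like steps corrected its electronic energies. The electronic energies hold no zero-point energy. Counting starts at the starting form, in gas-phase electronic energy. The calculation locates a saddle point 15.7 kcal/mol above the start. One starting conformer lies behind the barrier. The guess for the barrier, 15.0 kcal/mol, turned out 0.7 kcal/mol too low. Counted from the start, the final form is 6.0 kcal/mol lower, and that form sits behind a barrier that comes to 21.7 kcal/mol for the way back. The forecast of -5.0 kcal/mol for the end minus the start ended up 1.0 kcal/mol too high. C2-N3 goes from 2.34 Å at the top of the barrier to 1.52 Å in the final form. The guess for C2-N3 at the saddle point, 2.02 Å, ended up 0.32 Å too short. Au4-C2 is 2.30 Å in the starting form, 2.72 Å at the top of the barrier and 3.06 Å in the final form. On Au4-C2 in the transition state the forecaster offered 2.68 Å, which is 0.04 Å too short. Au4-C1 is 2.31 Å in the starting form, 2.11 Å at the top of the barrier and 2.07 Å in the final form. C1-C2 is 1.26 Å at the top of the barrier, against 1.23 Å in the starting form and 1.33 Å in the final form. At the top of the barrier the angle Au4-C1-C2 comes to 105°; it is 74° in the starting form and 127° in the final form. The angle P5-Au4-C1 runs from 175° at the top of the barrier to 179° in the final form. Au4-P5 moves from 2.29 Å in the starting form to 2.30 Å at the top of the barrier and to 2.31 Å in the final form.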